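I start with the drawing of the trifluoromethyl member: `CC(=O)[N-:4]/[N+:9](C)=[N:1]/C(F)(F)F.Br[C:3]#[CH:7]>>CC(=O)[N:4]1[N:9](C)[N:1](C(F)(F)F)[C:3](Br)=[CH:7]1`. I read the groups around the reacting atoms. N1 carries the trifluoromethyl group. N9, the middle nitrogen, carries a methyl group. N4 carries a carbonyl group with a methyl group of its own. N9 is drawn with a plus charge and N4 with a minus charge. The other molecule is `[CH:7]#[C:3]Br`, common to all four members. Its C3 carries bromine and its C7 carries hydrogen.

Now the bonds. N1-C3 forms. N4-C7 forms. Those two new bonds close a ring. As drawn, N1-N9 drops to a single bond, and C3-C7 goes from triple to double. C3 keeps its bromine and C7 keeps its hydrogen. The product is `CC(=O)N1C=C(Br)N(C(F)(F)F)N1C`. It contains a ring of five atoms, three nitrogens and two carbons, and the drawn charges are gone. That much is shared. I settle it and move on.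

What differs? The group on N1, and nothing else. The ethyl member starts from `CC/[N:1]=[N+:9](\C)[N-:4]C(C)=O`. The cyclopropyl member starts from `CC(=O)[N-:4]/[N+:9](C)=[N:1]/C1CC1`. The difluoromethyl member starts from `CC(=O)[N-:4]/[N+:9](C)=[N:1]/C(F)F`. In every member the varied group sits directly on a reacting atom, next to the new N1-C3 bond. From N1, the path to N4 runs through N9. I sort the groups as drawn. Trifluoromethyl and difluoromethyl have fluorine on the carbon bonded to N1. Ethyl and cyclopropyl have none there. The cyclopropyl group brings a ring of three carbons. That gives me two pairs.

How high is the climb in each member? For the energies, barriers are counted from the separated molecules; unless something else is named they are given in electronic energy, in the gas phase, at ωB97M-V/def2-TZVP//B3LYP-D3(BJ)/def2-SVP. I take two members at a time. In the calculation, the barrier in electronic energy above the separated molecules at ωB97M-V/def2-TZVP//B3LYP-D3(BJ)/def2-SVP in the gas phase for the trifluoromethyl member, 14.3 kcal/mol, and that for the ethyl member, 13.6 kcal/mol, are about the same. I set the other two side by side. Computed for that pair, the barrier in electronic energy above the separated molecules at ωB97M-V/def2-TZVP//B3LYP-D3(BJ)/def2-SVP in the gas phase for the cyclopropyl member, 13.0 kcal/mol, and that for the difluoromethyl member, 14.0 kcal/mol, are about the same. The whole series spans a range of 1.3 kcal/mol between the lowest and the highest value of the barrier in electronic energy above the separated molecules at ωB97M-V/def2-TZVP//B3LYP-D3(BJ)/def2-SVP in the gas phase in the series.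

Which other quantity changes from member to member? I ask about one at a time. Now the reaction energy. In rising order of the reaction energy in electronic energy between the separate, relaxed molecules of the two sides at ωB97M-V/def2-TZVP//B3LYP-D3(BJ)/def2-SVP in the gas phase: the difluoromethyl member, -73.9 kcal/mol; the ethyl member, -70.0 kcal/mol; the trifluoromethyl member, -68.9 kcal/mol; the cyclopropyl member, -67.1 kcal/mol.

Next I go to the transition state itself. For what comes now, by bond order is meant the Wiberg bond order in the IAO basis, by charge the IAO charge, at B3LYP-D3(BJ)/def2-SVP. How far has the reaction come at that point? The transition state is early in all four members.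

Where do the two new bonds stand? I begin with the trifluoromethyl and difluoromethyl members. N4-C7 at the transition state of the trifluoromethyl member, 2.10 Å, is shorter than N1-C3, 2.31 Å, and N1-C3 at the transition state of the difluoromethyl member, 2.26 Å, is longer than N4-C7, 2.13 Å. For the difluoromethyl member I also ask how the two bonds compare in progress. N4-C7 and N1-C3 are about equally far along at the transition state of the difluoromethyl member. I turn to the ethyl and cyclopropyl members. N4-C7 at the transition state of the ethyl member, 2.13 Å, is shorter than N1-C3, 2.29 Å, and N4-C7 at the transition state of the cyclopropyl member, 2.12 Å, is shorter than N1-C3, 2.29 Å.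

Now the charges, one atom at a time. N1 carries the varied group. I ask there. In rising order of the charge on N1 at the transition state: the trifluoromethyl member, -0.24 e, and the difluoromethyl member, -0.23 e, about the same; the cyclopropyl member, -0.17 e, and the ethyl member, -0.17 e, about the same. What about N4, at the other new bond? In rising order of the charge on N4 at the transition state: the cyclopropyl member, -0.23 e, and the ethyl member, -0.23 e, about the same; the difluoromethyl member, -0.20 e, and the trifluoromethyl member, -0.20 e, about the same. And C3, the carbon that meets N1? In rising order of the charge on C3 at the transition state: the cyclopropyl member, -0.21 e, and the ethyl member, -0.21 e, about the same; the difluoromethyl member, -0.17 e, and the trifluoromethyl member, -0.17 e, about the same.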